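The forecaster thought first of what the two drawn molecules could hand across to each other. The drawing is `C[C:4]#[N:9].N[CH:6](N)[CH3:1]>>C/[CH:4]=[N:9]/[H].N[C:6](N)=[CH2:1]`. Partner A is `[CH3:1][CH:6](N)N`, which bears C1, H1, H6 and C6, and partner B is `C[C:4]#[N:9]`, which bears C4 and N9.

Read from the structures, H1 leaves C1 and bonds to C4, and H6 leaves C6 and bonds to N9. Two bonds form, C4-H1 and N9-H6, and two break, H1-C1 and H6-C6. C6-C1 is drawn single on the left and double on the right, and C4-N9 is drawn triple on the left and double on the right. The reacting atoms C1, H1, C4, N9, H6 and C6 form a ring of six atoms at the transition state. What has to be known? How high is the barrier, how long are the new bonds at the saddle point, and how far has the change gone there?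

The forecaster reasoned that the two amino groups on C6 would make H6 hydridic. It thought that the unactivated methyl carbon C1 would give up H1 with more difficulty. It expected a mismatch of polarity, with hydridic H6 going to the nitrogen end and H1 going to the electrophilic carbon C4. The forecaster argued that two unweakened carbon-hydrogen bonds would have to break, a mistaken premise, since the amino groups on C6 weaken H6-C6. It expected the linear cyano group to resist the bend toward its new geometry. The forecaster concluded with one figure for the barrier above the complex.

The forecaster thought that the gain from saturating the triple bond would be largely offset by the cost of dehydrogenating partner A. It expected a step close to thermoneutral. From that the forecaster inferred a central transition state.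

The forecaster reasoned that nitrogen would be the better acceptor of hydrogen and that H6 would be the more easily released. It concluded that N9-H6 should be the shorter of the two forming bonds at the transition state and that C4-H1 should stay the longer. It guessed a figure for each.

Is the step one event? The path has a single stage, and the saddle point on it has a single imaginary frequency of 1642i cm-1.

How high is that saddle point? The scale needs fixing first: what follows is electronic energy at M06-2X/def2-TZVP on geometries from B3LYP-D3(BJ)/def2-SVP in the gas phase wherever nothing else is named, with each barrier counted from the complex of the two partners. The calculation gives a barrier in electronic energy above the complex of the two partners at M06-2X/def2-TZVP//B3LYP-D3(BJ)/def2-SVP in the gas phase that comes to 65.5 kcal/mol. The blind forecast of 40.0 kcal/mol for the barrier in electronic energy above the complex of the two partners at M06-2X/def2-TZVP//B3LYP-D3(BJ)/def2-SVP in the gas phase came out 25.5 kcal/mol too low. And what separates the two ends of the path? Between them stands a 10.7 kcal/mol reaction energy in electronic energy between the minima at the two ends of the path at M06-2X/def2-TZVP//B3LYP-D3(BJ)/def2-SVP in the gas phase. At this level the step is more uphill than the nearly thermoneutral one that the forecaster expected.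

Next comes the geometry. How long is the new bond at carbon? The optimised structure has C4-H1 at 1.42 Å at the transition state. The forecast of 1.45 Å for C4-H1 came out 0.03 Å too long, which counts as a hit. The goal of that bond is C4-H1 at 1.11 Å at the product end of the path.

And at nitrogen? There the saddle point holds N9-H6 at 1.24 Å at the transition state. As to the bond at the nitrogen end, the forecast of 1.30 Å for N9-H6 came out 0.06 Å too long, which counts as a hit. Its goal is N9-H6 at 1.03 Å at the product end of the path.

What of the two bonds that break? The path opens with H1-C1 at 1.10 Å at the reactant end of the path and H6-C6 at 1.11 Å. H6-C6 at the transition state, 1.40 Å, is longer than H1-C1, 1.34 Å.

Lengths leave open how much bonding remains, and in which direction charge has travelled. The frontier orbitals offer one measure: the gap from the HOMO of partner B to the LUMO of partner A at B3LYP-D3(BJ)/def2-SVP, 10.2 eV, is larger than the gap from the HOMO of partner A to the LUMO of partner B at B3LYP-D3(BJ)/def2-SVP, 7.2 eV. Charges and bond orders need a definition: the bond orders are of Wiberg's kind, in the IAO basis and the charges are IAO charges, at B3LYP-D3(BJ)/def2-SVP. Partner A has given up 0.19 e of charge at the transition state, and partner B has taken up 0.19 e of charge at the transition state. What do the two atoms of the cyano group carry? The reactant end of the path has C4 with a charge of 0.15 e at the reactant end of the path and N9 with a charge of -0.25 e. The saddle point has C4 with a charge of 0.06 e at the transition state and N9 with a charge of -0.31 e.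

How far has each bond come? Take the forming bonds: the bond order of N9-H6 at the transition state, 0.53, is larger than that of C4-H1, 0.41. C4-H1 has covered 45% of the way to its product bond order at the transition state, and N9-H6 has covered 61% of the way to its product bond order. For the bonds that break, the bond order of H6-C6 at the transition state, 0.38, is smaller than that of H1-C1, 0.53. H1-C1 has covered 45% of the way to its product bond order at the transition state, and H6-C6 has covered 59% of the way to its product bond order. The two bonds that only change their order stand at a C6-C1 bond order of 1.26 and a C4-N9 bond order of 2.26.

What of the whole set? The four forming and breaking bonds have made 53% of their change in bond order on average, and the structure carries a synchronicity of 0.90 at the transition state. The blind forecast that the transition state would be central holds: the saddle point is central.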